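I start where the forecaster started. It had the structures, the bonds that change, the level and the medium. It had no number of the calculation. I keep to that view for now.

The step as drawn: `Clc1ccc([C:1]2=[CH:6][C@H:5]3[CH:8]=[CH:11][C@@H:10]2[CH2:3][CH2:9]3)cc1>>Clc1ccc(-[c:1]2[cH:6][cH:5][cH:8][cH:11][cH:10]2)cc1.[CH2:3]=[CH2:9]`

As drawn, from left to right, this step is a retro-Diels-Alder loss of an alkene from a bicyclooctadiene to an arene.

I read the reactant atom by atom. C5 and C10 are the bridgeheads. Three bridges join them. One bridge runs through C6 and C1, with a double bond between those two atoms. A second runs through C8 and C11, again with a double bond between them. The third is the saturated pair, with C9 on C5 and C3 on C10. The chlorophenyl group sits on C1, and C1 is bonded to C10.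

Now the bonds. Two bonds break: C5-C9 and C10-C3. Each ties the saturated bridge to a bridgehead. C3-C9 rises to a double bond, and that pair leaves as the alkene. What stays behind is the ring of C1, C6, C5, C8, C11 and C10, now an arene. The chlorophenyl group is still on C1.

From here the forecaster had to commit. The forecaster reasoned that forming the arene ring should pull the step downhill. It reasoned that such a step should have its transition state near the middle of the path. The forecaster expected both breaking bonds to be clearly stretched at that point and still partly bonded. The forecaster thought the chlorophenyl group should conjugate with the forming ring. It expected that conjugation to ease the barrier slightly. The forecaster judged that the aryl group should leave the two cleavages close to equal. It expected C10-C3 to stretch slightly more than C5-C9. The forecaster mistakenly reasoned that radical character at C10 should spread a little into the aryl group; that group sits on C1, the middle carbon of an allyl unit, and the radical character would spread to C6 and C8 instead. The forecaster guessed a figure for the barrier and a length for each breaking bond.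

Now I open the calculation. I begin with the two breaking bonds, C5-C9 at 1.57 Å at the reactant end of the path and C10-C3 at 1.57 Å.

Next I go to the top of the path. The optimised structure has C5-C9 at 2.11 Å at the transition state. The forecast of 2.24 Å for C5-C9 came out 0.13 Å too long, which counts as a hit. Beside it stands C10-C3 at 2.09 Å. The forecast of 2.28 Å for C10-C3 came out 0.19 Å too long.

Lengths alone leave me short of the electronic picture, so I turn to bond orders. The charges are IAO charges and the bond orders are of Wiberg's kind, in the IAO basis, at B3LYP-D3(BJ)/def2-SVP. The bond order of C5-C9 at the transition state, 0.47, and that of C10-C3, 0.49, are about the same. On the ring, C5 has C5-C6 with a bond order of 1.22 at the transition state and C5-C8 with a bond order of 1.21. The matching pair at C10 shows C1-C10 with a bond order of 1.17 and C10-C11 with a bond order of 1.21. The two bonds drawn double in the reactant ring stand as C6-C1 with a bond order of 1.60 and C11-C8 with a bond order of 1.67. The departing pair has C3-C9 with a bond order of 1.42.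

What about the charge on that pair? The calculation has a charge of -0.23 e on C3 at the reactant end of the path, then a charge of -0.27 e on C3 at the transition state. Its partner atom shows a charge of -0.23 e on C9 at the reactant end of the path, then a charge of -0.27 e on C9 at the transition state.

What does the path do between its ends? The path runs in one stage, and along the path C5-C9 and C10-C3 change together.

How far have the breaking bonds come at the top? C5-C9 stands at 51% of its change in bond order at the transition state. C10-C3 stands at 49% of its change in bond order. C5-C9 and C10-C3 are about equally far along at the transition state. On average the two breaking bonds stand at 50% of their change in bond order at the transition state. The blind forecast that the transition state would be central holds: this is a central transition state.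

Now the energy. Barriers are counted from the minimum at the reactant end of the path; unless something else is named they are given in electronic energy with zero-point energy, in the gas phase, at ωB97M-V/def2-TZVP//B3LYP-D3(BJ)/def2-SVP.

How do the two ends of the path compare? The calculation has a reaction energy of -5.1 kcal/mol in electronic energy with zero-point energy between the minima at the two ends of the path at ωB97M-V/def2-TZVP//B3LYP-D3(BJ)/def2-SVP in the gas phase.

And how high is the climb between them? The barrier in electronic energy with zero-point energy above the minimum at the reactant end of the path in the gas phase, always with the saddle point and the minima on both sides as optimised at B3LYP-D3(BJ)/def2-SVP, comes to 26.6 kcal/mol at B3LYP-D3(BJ)/def2-SVP, 23.9 kcal/mol at B3LYP-D3(BJ)/def2-TZVP, 30.5 kcal/mol at PBE0-D3(BJ)/def2-TZVP, 32.9 kcal/mol at ωB97X-D/def2-TZVP and 32.7 kcal/mol at ωB97M-V/def2-TZVP. The blind forecast of 35.0 kcal/mol for the barrier in electronic energy with zero-point energy above the minimum at the reactant end of the path at ωB97M-V/def2-TZVP//B3LYP-D3(BJ)/def2-SVP in the gas phase came out 2.3 kcal/mol too high.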